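The question is how high the barrier of `Clc1cc[n:2]cc1.FC(F)(F)[C:3](=[O:4])[O:7][OH:8]>>Clc1cc[n+:2]([O-:8])cc1.FC(F)(F)[C:3]([OH:4])=[O:7]` stands and what its transition state looks like.

The forecaster thought that the lone pair of the ring nitrogen N2 would attack the outer peroxide oxygen O8 along the axis of the weak O8-O7 bond. It reasoned that O8-O7 would then break as the carbonyl oxygen O4 reached around to take H8 from O8. The forecaster argued that the trifluoromethyl group would make that oxygen a much better electrophile and the departing carboxylate a very good leaving group. That should bring the barrier well below what a plain peracid would give. The chlorine opposite the nitrogen was thought to make N2 somewhat less nucleophilic, and that should raise the barrier a little. The forecaster judged a pyridine nitrogen to be a good directional nucleophile. The forecaster reasoned that the lost translational and rotational freedom of two molecules coming together would add a further cost on the free-energy scale. The forecaster concluded with a single estimate for that free-energy barrier.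

The forecaster pictured peroxide cleavage as the main motion at the saddle point. O8-O7 should be clearly stretched there, while N2-O8 should be only partly formed. The proton transfer was thought to lag. H8 should stay essentially bonded to O8 and should reach O4 mostly beyond the saddle point. The O8-H8 bond should be only slightly stretched. The forecaster concluded that the transition state would be central, with the leaving bond and the new bond each partway along and the proton still unmoved.

As drawn, N2-O8 and H8-O4 form, O8-H8 and O8-O7 break, O7-C3 rises to a double bond and C3-O4 drops to a single bond. As drawn, from left to right, this step is an oxidation of a pyridine at nitrogen to its N-oxide by a peracid. Partner A is `Clc1cc[n:2]cc1`, which bears N2, and partner B is `[O:4]=[C:3]([O:7][OH:8])C(F)(F)F`, which bears C3, O4, H8, O7 and O8.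

What do the breaking bonds look like at the saddle point? The peroxide link is the place to begin. The calculation starts from O8-O7 at 1.43 Å at the reactant end of the path and arrives at O8-O7 at 1.85 Å at the transition state. The forecast of 1.88 Å for O8-O7 was 0.03 Å too long, which counts as a hit. The link that holds the proton is the next to read: the path begins with O8-H8 at 1.02 Å at the reactant end of the path and passes through O8-H8 at 1.00 Å at the transition state. The forecast of 1.03 Å for O8-H8 was 0.03 Å too long, which counts as a hit.

The two new links remain. For the nitrogen, the optimised saddle point has N2-O8 at 1.85 Å, and the path ends with N2-O8 at 1.29 Å at the product end of the path. For the proton, the same structure has H8-O4 at 1.71 Å at the transition state, and the path ends with H8-O4 at 1.02 Å at the product end of the path.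

How far has each change gone by then? By bond order is meant the Wiberg bond order in the IAO basis, by charge the IAO charge, at B3LYP-D3(BJ)/def2-SVP. Around O8, the saddle point carries N2-O8 with a bond order of 0.45 at the transition state and O8-O7 with a bond order of 0.48. At the proton it carries O8-H8 with a bond order of 0.73 and H8-O4 with a bond order of 0.12. Around C3 it carries O7-C3 with a bond order of 1.37 and C3-O4 with a bond order of 1.60. Measured between the two ends of the path, O8-O7 has covered 51% of the way to its product bond order, and N2-O8 has covered 34% of the way to its product bond order. For the proton, O8-H8 has covered -10% of the way to its product bond order, and H8-O4 has covered 19% of the way to its product bond order. On average the four forming and breaking bonds stand at 23% of their change in bond order. The blind forecast that the transition state would be central does not hold: the saddle point is early.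

What does the sequence look like along the path? The path has a single stage. On the heavy atoms, along the path O8-O7 changes before N2-O8, and along the path N2-O8 changes before O8-H8. Along the path H8-O4 and O8-H8 change together.

The charges come next. The ring nitrogen goes from a charge of -0.24 e on N2 at the reactant end of the path to a charge of -0.06 e on N2 at the transition state. The oxygen O7 goes from a charge of -0.16 e on O7 at the reactant end of the path to a charge of -0.35 e on O7 at the transition state.

Now the energy. Unless the sentence names something else, read every energy as free energy (low modes after Grimme, 1 atm) at ωB97M-V/def2-TZVP on geometries from B3LYP-D3(BJ)/def2-SVP in the gas phase and every barrier as measured from the separated molecules. The electronic climb can be split into the cost of deforming each partner and the interaction between them. The 1.3 kcal/mol of electronic energy to distort partner A, the 27.5 kcal/mol of electronic energy to distort partner B and the electronic interaction energy of -23.6 kcal/mol between them add up to the barrier of 5.2 kcal/mol in electronic energy above the separated molecules at B3LYP-D3(BJ)/def2-SVP in the gas phase. What is the free energy of the whole step? The calculation has a -22.3 kcal/mol reaction energy at ωB97M-V/def2-TZVP//B3LYP-D3(BJ)/def2-SVP in the gas phase, in free energy (low modes after Grimme, 1 atm), between the separate, relaxed molecules of the two sides. That leaves the height of the free-energy climb. For the free-energy barrier, with the saddle point and the minima on both sides kept as optimised at B3LYP-D3(BJ)/def2-SVP, the barrier in free energy (low modes after Grimme, 1 atm) above the separated molecules in the gas phase comes to 17.0 kcal/mol at B3LYP-D3(BJ)/def2-SVP, 31.0 kcal/mol at M06-2X/def2-TZVP, 23.2 kcal/mol at ωB97X-D/6-311+G(d,p), 27.0 kcal/mol at ωB97X-D/def2-TZVP and 27.3 kcal/mol at ωB97M-V/def2-TZVP. The blind forecast of 24.0 kcal/mol for the barrier in free energy (low modes after Grimme, 1 atm) above the separated molecules at ωB97M-V/def2-TZVP//B3LYP-D3(BJ)/def2-SVP in the gas phase was 3.3 kcal/mol too low.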